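`CC(C)(C)/[CH:3]=[N+:6](/C)[O-:7].CC(=O)[C:4]#[CH:8]`

Notes to self on this cycloaddition. Bonds to make: C3-C8 forms and O7-C4 forms. Those two are the only new bonds, and as drawn none breaks outright. Alongside them, C3-N6 drops to a single bond, and C8-C4, the triple bond of the alkyne, is drawn as a double bond in the product.

The partners are `CC(C)(C)/[CH:3]=[N+:6](/C)[O-:7]`, with a tert-butyl group on C3, a methyl group on N6 and the formal negative charge on O7, and `CC(=O)[C:4]#[CH:8]`, where C4 carries the acetyl group and C8 is the terminal carbon with its hydrogen. The product is `CC(=O)[C:4]1=[CH:8][C@H:3](C(C)(C)C)[N:6](C)[O:7]1`: C3 is joined to C8, and O7 to the acetyl-bearing C4. At the saddle point the reacting atoms C3, N6, O7, C4 and C8 form a ring of five atoms.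

The saddle point and the minima on both sides were optimised at B3LYP-D3(BJ)/def2-SVP; every other level named below is a single point on those structures. Convention for all energies in these notes: the level is B3LYP-D3(BJ)/def2-SVP in the gas phase and the energies are given in electronic energy, unless something else is named; a barrier is counted from the separated molecules.

Questions to keep open while reading on. How high is the barrier at the geometry's own level? What does each other level give for it? By how much does each differ from the starting value, and in which direction?

Barriers, in the order of the level names: with the saddle point and the minima on both sides kept as optimised at B3LYP-D3(BJ)/def2-SVP, the barrier in electronic energy above the separated molecules in the gas phase comes to 4.7 kcal/mol at B3LYP-D3(BJ)/def2-SVP, 9.5 kcal/mol at B3LYP-D3(BJ)/def2-TZVP, 3.5 kcal/mol at PBE0-D3(BJ)/def2-SVP and 12.1 kcal/mol at ωB97X-D/def2-TZVP.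

Reaction energies get their own paragraph. At the geometry's own level the calculation gives a reaction energy of -55.2 kcal/mol in electronic energy between the separate, relaxed molecules of the two sides at B3LYP-D3(BJ)/def2-SVP in the gas phase. Next stands a reaction energy of -47.1 kcal/mol in electronic energy between the separate, relaxed molecules of the two sides at B3LYP-D3(BJ)/def2-TZVP//B3LYP-D3(BJ)/def2-SVP in the gas phase. Then there is a reaction energy of -62.7 kcal/mol in electronic energy between the separate, relaxed molecules of the two sides at PBE0-D3(BJ)/def2-SVP//B3LYP-D3(BJ)/def2-SVP in the gas phase. The remaining entry is a reaction energy of -53.3 kcal/mol in electronic energy between the separate, relaxed molecules of the two sides at ωB97X-D/def2-TZVP//B3LYP-D3(BJ)/def2-SVP in the gas phase.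

Now the shifts against the geometry's own level, same order. Going from B3LYP-D3(BJ)/def2-SVP to B3LYP-D3(BJ)/def2-TZVP//B3LYP-D3(BJ)/def2-SVP, in electronic energy in the gas phase, raises the barrier, counted from the separated molecules, by 4.8 kcal/mol. Going from B3LYP-D3(BJ)/def2-SVP to PBE0-D3(BJ)/def2-SVP//B3LYP-D3(BJ)/def2-SVP, in electronic energy in the gas phase, lowers the barrier, counted from the separated molecules, by 1.3 kcal/mol. Going from B3LYP-D3(BJ)/def2-SVP to ωB97X-D/def2-TZVP//B3LYP-D3(BJ)/def2-SVP, in electronic energy in the gas phase, raises the barrier, counted from the separated molecules, by 7.4 kcal/mol.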